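`C[C:5](C[C@@H](c1ccccc1)c1cc2ccccc2oc1=O)=[O:6].[RuH2:3]<-1<-2(<-[P](C)(CC[NH:1]1CC[P]2(C)C)C)<-[C-]#[O+]`

Begin with what stays put: on both sides of this step the pincer holds Ru3 through N1 and its phosphorus atoms, the carbon monoxide stays on the metal, the other hydride stays there too, and the chain with its phenyl group and fused lactone ring goes along untouched. Here is the step, a ketone meeting a ruthenium hydride complex: `C[C:5](C[C@@H](c1ccccc1)c1cc2ccccc2oc1=O)=[O:6].[RuH2:3]<-1<-2(<-[P](C)(CC[NH:1]1CC[P]2(C)C)C)<-[C-]#[O+]>>C[C@@H:5](C[C@@H](c1ccccc1)c1cc2ccccc2oc1=O)[O-:6].[RuH+:3]<-1<-2(<-[C-]#[O+])<-[NH:1](CC[P]2(C)C)CC[P]1(C)C`

Arrows in the drawing mark ligands that give both electrons of the bond. The two drawn molecules make up a single complex at the start. What sits on the metal? In the starting complex Ru3 carries carbon monoxide and an amine pincer with two dimethylphosphino arms. Beside these stand the hydrides, H3 among them, while N1 bears H1 and the ketone carbon C5 bears O6. What moves? As the drawing has it, C5-H3 forms, and Ru3-H3 breaks. What happens here is the shift of a hydride from a pincer complex of ruthenium to a carbonyl group, as far as the ion pair. Keep H1 on N1 in view as well. A neural network potential named OrbMol v2 supplied both geometries and energies. No bond lengths are given for the start and the end, as too few were checked.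

The forecaster was given the structures, the type of step, the method and a remark on the start, and no number. The forecaster saw H3 as strongly hydridic and quick to leave, with the other hydride weakening its hold on the metal, and it judged the metal electron-rich, the phosphine arms and the amine outweighing the pull of the carbon monoxide. It rated C5 a plain alkyl ketone carbon, only moderately electrophilic and somewhat crowded by its branched chain, and it gave the distant lactone little direct role beyond weak contacts to the growing alkoxide. It reasoned that the main cost was charge separation in the gas phase, offset by the hydrogen bond from N1-H1 to O6, which strengthens as O6 gains charge, by the attraction within the pair, and by the remaining hydride, which steadies the cationic metal fragment at its open site. It therefore expected a modest barrier and an ion pair slightly above the start, lying in a shallow well. It placed the transition state late, with most of the energy rise already paid there. It reasoned that Ru3-H3 would stretch only moderately, the hydride moving mostly by sliding toward C5, and that C5-H3 would still be long at that point.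

Now the calculation. Take the moving hydride first. C5-H3 is 1.60 Å in the transition structure, and Ru3-H3 measures 1.75 Å at the saddle point. For C5-H3 at the saddle the guess, 1.60 Å, equals what was computed, and for Ru3-H3 at the transition state the guess stood at 1.82 Å, 0.07 Å too long. The angle Ru3-H3-C5 measures 143° at the saddle point, and O6-C5 comes to 1.26 Å at the saddle point. What does H1 do meanwhile? N1-H1 is 1.04 Å at the saddle, and at the saddle point O6···H1 comes to 1.81 Å. The angle N1-H1-O6 measures 157° at the saddle. At the transition state Ru3-N1 comes to 2.18 Å. And where does the step finish? At the end H1 is still on N1 and holds O6, and the two ions lie together as a pair. It is not drawn, but at the end H3 is still held by Ru3 as well.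

OrbMol v2 imitates ωB97M-V/def2-TZVPD; a small network trained at this level on like steps corrected its electronic energies. Zero-point energy is missing from the electronic energies, while a hydrogen moves in this step. Gas-phase electronic energy is meant, measured from the first minimum. The calculation returns a barrier of 10.2 kcal/mol and 2.3 kcal/mol for the reverse step. The start is one located arrangement of the partners, in one conformer, which need not be the lowest. For the barrier the guess came to 10.5 kcal/mol, 0.3 kcal/mol too high. Where does the ion pair lie? The end lies 7.9 kcal/mol above the start. The forecast of 3.5 kcal/mol for end minus start ended up 4.4 kcal/mol too low. One barrier of the step, forward or back, lies near the method's error.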